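We begin at the board with `O=[C:3]([N:2]=[N+:5]=[N-:6])[c:1]1cccc(Cc2ccccc2)c1>>[N:6]#[N:5].O=[C:3]=[N:2][c:1]1cccc(Cc2ccccc2)c1`, where one bond has to be made and two have to be broken: C1-N2 forms, and C1-C3 and N2-N5 break. Reading across, we see the ring carbon C1 bound to the carbonyl carbon C3 on the left and to N2 on the right. C3-N2 rises to a double bond. N5-N6 rises to a triple bond, and N5 and N6 leave as `N#N`. The other product is `O=[C:3]=[N:2][c:1]1cccc(Cc2ccccc2)c1`, in which C3 carries the oxygen and N2, and N2 carries the ring. The benzyl group on the ring has no bond that changes as drawn.

As drawn, from left to right, this step is a Curtius rearrangement.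

Our saddle point and the minima on both sides are optimised at B3LYP-D3(BJ)/def2-SVP in the gas phase, and every other level on this board is a single point on those structures. So how high is the barrier of this step? What does the reaction energy come to? And how far do these two numbers differ from one level to the next?

Before we write any number down, we fix our terms: unless something else is named, an energy here is an electronic energy at B3LYP-D3(BJ)/def2-SVP in the gas phase, and a barrier is counted from the reactant at its lowest located minimum. For the step as drawn, the calculation finds a barrier in electronic energy above the reactant at its lowest located minimum at B3LYP-D3(BJ)/def2-SVP in the gas phase that comes to 40.9 kcal/mol. Across the whole step we have a reaction energy in electronic energy between the separate, relaxed molecules of the two sides at B3LYP-D3(BJ)/def2-SVP in the gas phase that comes to -43.9 kcal/mol.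

Now we change the basis set and keep the structures. What does B3LYP-D3(BJ)/6-31G(d) give for this saddle point? We get a barrier in electronic energy above the reactant at its lowest located minimum at B3LYP-D3(BJ)/6-31G(d)//B3LYP-D3(BJ)/def2-SVP in the gas phase that comes to 35.7 kcal/mol. Across the step it gives a reaction energy in electronic energy between the separate, relaxed molecules of the two sides at B3LYP-D3(BJ)/6-31G(d)//B3LYP-D3(BJ)/def2-SVP in the gas phase that comes to -44.1 kcal/mol. In electronic energy in the gas phase, the change from B3LYP-D3(BJ)/def2-SVP to B3LYP-D3(BJ)/6-31G(d)//B3LYP-D3(BJ)/def2-SVP lowers the barrier, counted from the reactant at its lowest located minimum, by 5.2 kcal/mol.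

The next basis set brings us to B3LYP-D3(BJ)/def2-TZVP, and we ask the same two questions. For this saddle point we now have a barrier in electronic energy above the reactant at its lowest located minimum at B3LYP-D3(BJ)/def2-TZVP//B3LYP-D3(BJ)/def2-SVP in the gas phase that comes to 34.1 kcal/mol. Between the two sides we find a reaction energy in electronic energy between the separate, relaxed molecules of the two sides at B3LYP-D3(BJ)/def2-TZVP//B3LYP-D3(BJ)/def2-SVP in the gas phase that comes to -48.6 kcal/mol. In electronic energy in the gas phase, the change from B3LYP-D3(BJ)/def2-SVP to B3LYP-D3(BJ)/def2-TZVP//B3LYP-D3(BJ)/def2-SVP lowers the barrier, counted from the reactant at its lowest located minimum, by 6.8 kcal/mol.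

The remaining level exchanges the functional and keeps the basis set of the optimisation: ωB97X-D/def2-SVP. With it we come to a barrier in electronic energy above the reactant at its lowest located minimum at ωB97X-D/def2-SVP//B3LYP-D3(BJ)/def2-SVP in the gas phase that comes to 43.2 kcal/mol. The whole step has a reaction energy in electronic energy between the separate, relaxed molecules of the two sides at ωB97X-D/def2-SVP//B3LYP-D3(BJ)/def2-SVP in the gas phase that comes to -46.5 kcal/mol. In electronic energy in the gas phase, the change from B3LYP-D3(BJ)/def2-SVP to ωB97X-D/def2-SVP//B3LYP-D3(BJ)/def2-SVP raises the barrier, counted from the reactant at its lowest located minimum, by 2.3 kcal/mol.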